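`COB(OC)[C@@H]1C[C@@H:8]2[C:4](=O)[O:6][C@H:7]1[CH:1]=[CH:5]2`

Look at the bonds around C8, C4, C7 and O6 in the reaction as drawn: `COB(OC)[C@@H]1C[C@@H:8]2[C:4](=O)[O:6][C@H:7]1[CH:1]=[CH:5]2>>O=[C:4]=[O:6].COB(OC)[C@@H]1C[CH:8]=[CH:5][CH:1]=[CH:7]1`. The step drawn here, read from left to right, is a retro-Diels-Alder loss of carbon dioxide from the bicyclic adduct of a 2-pyrone and an alkene. What has to break? Two bonds, C8-C4 and C7-O6. What has to be made between atoms that are separate in the reactant? Nothing: every other change you will meet is a change of bond order along a bond already there. What does the reactant look like? It is bicyclic, with C8 and C7 as its bridgeheads, each bearing one hydrogen, and three bridges of two atoms each run between them. One bridge is the cyclic ester: C8 carries the carbonyl carbon C4, C7 carries the ring oxygen O6, and O6 is joined to C4. Another is the alkene, C1 and C5, each with one hydrogen; C1 is bonded to C7 and C5 to C8. The remaining bridge is saturated: a methylene group on C8 and, on C7, a carbon bearing one hydrogen and the dimethoxyboryl group. And what is new on the right? C4 and O6 end up in `O=[C:4]=[O:6]`, where O6-C4 rises to a double bond and C4 bears its two oxygens alone. The other product is `COB(OC)[C@H]1[CH:7]=[CH:1][CH:5]=[CH:8]C1`, a six-membered ring in which C8-C5 and C1-C7 each rise to a double bond and C5-C1 drops to a single bond. In this class one molecule passes through the saddle point; level, geometries and harmonic frequencies: B3LYP-D3(BJ)/def2-SVP; an ideal gas, 298.15 K, 1 atm; barriers count from the reactant at its lowest located minimum. From electronic to Gibbs free energy a barrier adds three changes: zero-point energy, thermal enthalpy, and entropy times minus the temperature. This step's barrier goes from 30.7 kcal/mol in electronic energy to 27.4 kcal/mol in free energy: by -3.3 kcal/mol. By itself the entropy term is -1.0 kcal/mol: on one molecule's way to the saddle point, translation and nearly all rotation stay as they were. 244 steps counted for the class: a median correction of -3.0 kcal/mol, four in five between -3.5 kcal/mol and -2.6 kcal/mol; this step's correction lies inside that range. With only the electronic barrier of a further step in hand: take off 3.0 kcal/mol, keep 0.5 kcal/mol as margin; at least four of five counted steps lay inside. On this step the rule predicts 27.7 kcal/mol, the calculation finds 27.4 kcal/mol, 0.3 kcal/mol away, inside the margin. On the same geometries the more reliable ωB97M-V/def2-TZVP gives this step an electronic barrier of 38.0 kcal/mol.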